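In `CC(=O)N[CH2:4][C:8]#[N:6]` the methylene carbon C4 carries two substituents beside its hydrogens: the nitrogen of an acetamide group and the carbon C8 of a cyano group, whose other end is the nitrogen N6. In the product `CC(=O)N[CH2:4][N+:6]#[C-:8]` the same methylene carbon still bears the acetamide nitrogen, but the two-atom unit is turned round. N6 is now attached to C4 and holds a formal positive charge, and C8 is the terminal atom with a formal negative charge. The acetamide part is drawn alike on both sides of the arrow. Two bonds change in this step: C4-C8 breaks and C4-N6 forms, while C8 and N6 stay joined to each other by a triple bond as drawn. At the saddle point the reacting atoms C4, C8 and N6 form a ring of three atoms.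

The saddle point and the minima on both sides of it were optimised at B3LYP-D3(BJ)/def2-SVP in the gas phase, and every other level enters as a single point on those structures. How high is the barrier for turning the cyano group round on C4, and how does the number differ among the four levels? For what comes next, energies are given in electronic energy at B3LYP-D3(BJ)/def2-SVP in the gas phase, unless something else is named, and a barrier is counted from the minimum at the reactant end of the path. For this saddle point, the barrier in electronic energy above the minimum at the reactant end of the path in the gas phase, always with the saddle point and the minima on both sides as optimised at B3LYP-D3(BJ)/def2-SVP, comes to 53.6 kcal/mol at B3LYP-D3(BJ)/def2-SVP, 54.2 kcal/mol at B3LYP/def2-SVP, 51.4 kcal/mol at M06-2X/def2-TZVP and 50.5 kcal/mol at ωB97M-V/def2-TZVP.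

What does the isocyanide end of the path cost against the nitrile end? At the geometry's own level the calculation finds a 17.4 kcal/mol reaction energy in electronic energy between the minima at the two ends of the path at B3LYP-D3(BJ)/def2-SVP in the gas phase. The same functional taken by itself, with the dispersion term left aside, yields a 17.6 kcal/mol reaction energy in electronic energy between the minima at the two ends of the path at B3LYP/def2-SVP//B3LYP-D3(BJ)/def2-SVP in the gas phase. The next level in the series returns a 17.2 kcal/mol reaction energy in electronic energy between the minima at the two ends of the path at M06-2X/def2-TZVP//B3LYP-D3(BJ)/def2-SVP in the gas phase. The fourth level has a 17.4 kcal/mol reaction energy in electronic energy between the minima at the two ends of the path at ωB97M-V/def2-TZVP//B3LYP-D3(BJ)/def2-SVP in the gas phase.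

What remains is the shift of the barrier against the level of the geometry, taken in the same order of levels. As for the dispersion correction, at B3LYP-D3(BJ)/def2-SVP, in electronic energy, the D3(BJ) dispersion term moves the barrier, counted from the minimum at the reactant end of the path, by 0.6 kcal/mol, which counts as about the same. For the second functional with its own basis set, in electronic energy in the gas phase, the change from B3LYP-D3(BJ)/def2-SVP to M06-2X/def2-TZVP//B3LYP-D3(BJ)/def2-SVP lowers the barrier, counted from the minimum at the reactant end of the path, by 2.2 kcal/mol. For the remaining level, in electronic energy in the gas phase, the change from B3LYP-D3(BJ)/def2-SVP to ωB97M-V/def2-TZVP//B3LYP-D3(BJ)/def2-SVP lowers the barrier, counted from the minimum at the reactant end of the path, by 3.1 kcal/mol.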